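How does this step join its two ketene molecules, and how far is its reaction energy corrected?

Start with the groups at the reacting atoms in the step as drawn, `O=[C:9]=[CH:7]C(F)(F)F.FC(F)(F)C=[C:3]=[O:5]>>O=[C:9]1[C@@H:7](C(F)(F)F)/[C:3](=C/C(F)(F)F)[O:5]1`. Both reactants are one and the same molecule, `O=C=CC(F)(F)F`, written twice with different labels, and in each a trifluoromethyl group stands on the carbon next to the ketene carbon. In one copy that neighbouring carbon is C7, beside the ketene carbon C9. In the other copy the ketene carbon is C3, and its oxygen is O5. The step drawn here, read from left to right, is a [2+2] cycloaddition of two ketenes to a 4-alkylidene beta-lactone (the diketene type).

Two molecules stand on the reactant side and one on the product side. That one molecule, `O=[C:9]1[O:5]/[C:3](=C\C(F)(F)F)[C@@H:7]1C(F)(F)F`, has a four-membered ring. Two bonds form: C7-C3 forms between the two ketene molecules, and C9-O5 closes the ring. In the drawing, C7-C9 drops to a single bond, and C3-O5 drops to a single bond. Every atom of both reactants is present in the product.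

On the product side, C7 bears one trifluoromethyl group and is drawn as a stereocentre with a defined configuration. C9 is the carbonyl carbon of the ring. The second trifluoromethyl group stands on the alkene carbon outside the ring, and the double bond from that carbon to C3 is drawn with a defined geometry.

The class is one in which two molecules become one; both reaction energies are taken between the separate, relaxed molecules of the two sides, the reactant side's energy being taken off the product side's; a single level serves throughout, B3LYP-D3(BJ)/def2-SVP in the gas phase, for geometries and harmonic frequencies too. A correction of +4.1 kcal/mol leads from this step's reaction energy of -25.4 kcal/mol in electronic energy to -21.3 kcal/mol with zero-point energy. The correction is a change in zero-point energy, the energy that every vibration keeps even at absolute zero: two molecules end as one, so free motion has turned into further vibrations, and the product side holds more zero-point energy. Across all classes, over 22,029 computed steps in which two molecules become one (none larger than 28 non-hydrogen atoms), the corrections centre on a median of +4.5 kcal/mol, with four in five between +3.4 kcal/mol and +5.6 kcal/mol; a step of an unknown class can go by this: add 4.5 kcal/mol to its electronic reaction energy, give or take 1.1 kcal/mol. That margin comes from the classes counted, most of them cycloadditions, and holds less often outside them. Counting this class alone, 134 steps give a median correction of +4.1 kcal/mol, four in five between +3.8 kcal/mol and +4.7 kcal/mol; this step's own correction lies inside that range. The class's rule gives a further step's reaction energy with zero-point energy as its electronic reaction energy plus 4.1 kcal/mol, give or take 0.6 kcal/mol, as far as that range reaches from the median; what the margin covers is the correction's spread, not the error of a reaction energy. On this step the coarser rule gives -20.9 kcal/mol against -21.3 kcal/mol computed: 0.4 kcal/mol apart, inside the coarser rule's margin of 1.1 kcal/mol. With the class's median, -25.4 kcal/mol plus 4.1 kcal/mol, the estimate for this step, -21.3 kcal/mol, meets the computed value to the tenth; here the class's rule comes nearer.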